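Two bonds have to be made in `[N-:5]=[N+:8]=[O:9].COC(=O)[C:4]#[C:7]C(C)(C)C>>COC(=O)[c:4]1[o:9][n:8][n:5][c:7]1C(C)(C)C`: O9-C4 and N5-C7. As drawn, from left to right, this step is a 1,3-dipolar cycloaddition of nitrous oxide to an alkyne. The left side holds two molecules. The first, `[N-:5]=[N+:8]=[O:9]`, is nitrous oxide, drawn with N8 in the middle bearing the formal positive charge, N5 at one end bearing the formal negative charge, and O9 at the other end. The second, `COC(=O)[C:4]#[C:7]C(C)(C)C`, is an alkyne whose triple bond joins C4 to C7; C4 carries a methyl ester group and C7 carries a tert-butyl group. The right side holds one molecule, `COC(=O)[c:4]1[o:9][n:8][n:5][c:7]1C(C)(C)C`, an oxadiazole whose five-membered ring is made up of O9, N8, N5, C7 and C4. The new bond O9-C4 links the oxygen end of the nitrous oxide to the alkyne carbon with the ester group. The new bond N5-C7 links the nitrogen end to the alkyne carbon with the tert-butyl group. No link between two atoms is severed: O9-N8, N8-N5 and C4-C7 are present on both sides, drawn as double, double and triple on the left and as ring bonds between lower-case atoms on the right, where neither nitrogen bears a formal charge. The geometries, the harmonic frequencies and the energies all come from one level, B3LYP-D3(BJ)/def2-SVP in the gas phase; both reaction energies are differences between the separate, relaxed molecules of the two sides, product side less reactant side; throughout this class two molecules become one; 298.15 K, every species an ideal gas at 1 atm. The electronic reaction energy of this step, -44.5 kcal/mol, becomes -27.2 kcal/mol in free energy: the correction amounts to +17.3 kcal/mol. Two molecules end as one, so free motion has turned into vibration: the entropy term alone comes to +15.4 kcal/mol; beside the entropy term stands +1.9 kcal/mol of zero-point energy and thermal enthalpy. Leaving the class aside and counting all 22,021 computed steps in which two molecules become one, none larger than 28 non-hydrogen atoms, the correction has a median of +18.1 kcal/mol, and four in five lie between +16.1 kcal/mol and +19.7 kcal/mol; a step of an unknown class can go by this: add 18.1 kcal/mol to its electronic reaction energy, give or take 2.0 kcal/mol. The margin is too narrow for some kinds of joining, though, whose correction is only about 15 kcal/mol. The 56 steps counted for this class have their median correction at +15.6 kcal/mol, and four in five of the corrections lie between +14.5 kcal/mol and +16.6 kcal/mol; the step told here stands over that range. The class's rule gives a further step's reaction energy in free energy as its electronic reaction energy plus 15.6 kcal/mol, give or take 1.1 kcal/mol (how far that range reaches from its median); a margin here is on the correction alone, not on the reaction energy's own accuracy. This step by the coarser rule: -26.4 kcal/mol, against -27.2 kcal/mol from the calculation, a gap of 0.8 kcal/mol, inside that rule's margin of 2.0 kcal/mol. Worked with the class's median, -44.5 kcal/mol plus 15.6 kcal/mol comes to -28.9 kcal/mol, 1.7 kcal/mol from the computed -27.2 kcal/mol, outside the class's margin of 1.1 kcal/mol; the nearer estimate is the coarser one.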